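`C[BH-:7](C)/[O+:5]=[CH:9]/CC1CCCC1`

Start with what is attached to the reacting atoms. B7 carries two methyl groups and the hydrogen H7, is bonded to O5, and bears a formal negative charge. O5 carries the formal positive charge and is joined by a double bond to C9. C9 has one hydrogen of its own and a methylene group. That methylene group leads on to a cyclopentane ring of five carbons. Here is the step as drawn: `C[BH-:7](C)/[O+:5]=[CH:9]/CC1CCCC1>>C[B:7](C)[O:5][CH2:9]CC1CCCC1`.

The step drawn here, read from left to right, is a hydride shift from boron to carbon in the Lewis adduct of a borane and a carbonyl compound.

Read across the arrow, and the bookkeeping is plain. H7 starts on boron and ends on carbon. H7-C9 forms and B7-H7 breaks. C9-O5 drops to a single bond. On the right, boron is joined to its two methyl groups and to O5, and C9 now carries two hydrogens. O5 stands between B7 and C9 on both sides of the arrow. The two methyl groups, the methylene link and the ring are untouched in the drawing, and the right side carries no formal charges.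

A chemist reading this wants to know where the top of the climb lies, what it costs, and how much energy the whole step gives back. For the numbers, unless something else is named, an energy here is an electronic energy at B3LYP-D3(BJ)/def2-SVP in the gas phase, and a barrier is counted from the minimum at the reactant end of the path. For the bonds, the bond orders are of Wiberg's kind, in the IAO basis.

Where does the transition state lie? The transition state comes at 20% of the stretch of the path in which the bonds change. Look at H7 there, with its bonds to B7 and C9: 20% into the stretch of the path in which the bonds change, the electronic energy at B3LYP-D3(BJ)/def2-SVP in the gas phase stands at 11.3 kcal/mol above the minimum at the reactant end of the path; H7-C9 is 1.93 Å long (bond order 0.10), B7-H7 is 1.26 Å long (0.80).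

How high is the climb to that point? The climb comes out as a barrier of 11.3 kcal/mol in electronic energy above the minimum at the reactant end of the path at B3LYP-D3(BJ)/def2-SVP in the gas phase. Beside it stands a barrier of 10.8 kcal/mol in electronic energy above the minimum at the reactant end of the path at ωB97M-V/def2-TZVP//B3LYP-D3(BJ)/def2-SVP in the gas phase.

How much of the change in H7-C9 and B7-H7 is done at the transition state? The two forming and breaking bonds have made 13% of their change in bond order at the transition state, on average: by that measure (under 40% early, over 60% late) it is early; where it lies on the way, in per cent of the stretch, is another measure. The path runs in one stage.

Next come H7-C9 and B7-H7 once more: 75% into the stretch of the path in which the bonds change, the electronic energy at B3LYP-D3(BJ)/def2-SVP in the gas phase stands at 15.2 kcal/mol below the minimum at the reactant end of the path; H7-C9 is 1.15 Å long (bond order 0.77), B7-H7 is 1.68 Å long (0.14).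

At 75% of that stretch the path is not yet at its end: the energy there lies 30.3 kcal/mol above the minimum at the product end of the path. The step as a whole has a reaction energy of -45.5 kcal/mol in electronic energy between the minima at the two ends of the path at B3LYP-D3(BJ)/def2-SVP in the gas phase.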